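`c1ccc([C:7]#[N+:5][N-:8][C:6](c2cccnc2)=[CH2:3])cc1>>c1ccc([C:7]2=[N:5][N:8]=[C:6](c3cccnc3)[CH2:3]2)cc1`

`c1ccc([C:7]#[N+:5][N-:8][C:6](C2CCC2)=[CH2:3])cc1>>c1ccc([C:7]2=[N:5][N:8]=[C:6](C3CCC3)[CH2:3]2)cc1`

Each of the two reactions drawn here, read from left to right, is a 1,5-electrocyclisation of an N-vinyl nitrile imine.

The single change between the two structures is the group on C6: a pyridine ring in the 3-pyridyl member, a saturated carbon ring in the cyclobutyl member. Everything else is drawn identically. Each reactant is an open chain of five heavy atoms, C7, N5, N8, C6, C3. C7 carries a phenyl ring and is triply bonded to N5. N5 has the formal plus charge, and N8 next to it has the formal minus charge. C6 is double-bonded to C3, the terminal methylene. The new bond is C7-C3, joining the two ends of the chain. Nothing is drawn as breaking outright; the other changes are in bond order. C7-N5 goes from a triple bond to a double bond, C6-C3 drops to a single bond, and N8-C6 rises to a double bond. The varied group sits on C6, which neither gains nor loses a bond partner. C6 is an atom of the chain, though, with both of its chain bonds changing order, and it stands next to C3, one end of the new bond. Each product is a neutral five-membered ring with two neighbouring nitrogens. C3 stays a methylene, now in the ring between C6 and C7, and the phenyl ring stays on C7.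

At 1.0 kcal/mol or less a gap counts as too close to call; both media are asked on one set of geometries, optimised in the gas phase; the numbers compared are electronic energies at B3LYP-D3(BJ)/def2-SVP; the two barriers have one kind of zero: the reactant at its lowest located minimum.

For the 3-pyridyl member the barrier in the gas phase is 16.0 kcal/mol, for the cyclobutyl member it is 17.1 kcal/mol, a gap of 1.1 kcal/mol with the 3-pyridyl member as the lower.

In a conductor-like polarizable continuum model of toluene the barrier is 16.0 kcal/mol for the 3-pyridyl member and 16.9 kcal/mol for the cyclobutyl member; with 0.9 kcal/mol between the two, the barriers are too close to call.

Between the gas phase and the conductor-like model of toluene the two barriers move by 0.0 kcal/mol (the 3-pyridyl member) and -0.2 kcal/mol (the cyclobutyl member); the gap between the two, counted as the cyclobutyl member's barrier less the 3-pyridyl member's, changes from +1.1 kcal/mol to +0.9 kcal/mol, by 0.2 kcal/mol.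

With 86 pairs of 59 reactions of this class counted, the sizes of the moves have these medians: 0.3 kcal/mol for a barrier, 0.2 kcal/mol for a gap; for eight of ten gaps the move is 0.4 kcal/mol or less; counted over the 41 pairs whose gap is called in the gas phase: the same order in the conductor-like model of toluene in 32, the other order in none, too close to call in 9; this pair is among those counted.

Where a further pair of the class comes in, the gap in the gas phase carries over to the conductor-like model of toluene as it is, within 0.4 kcal/mol in eight cases of ten; a barrier by itself moves by 0.3 kcal/mol in the median, more than a gap (0.2 kcal/mol) but less than twice as far; the 0.4 kcal/mol comes from the spread of the gaps' moves and holds nothing of the error of the continuum model.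

Here the gap moves by 0.2 kcal/mol and so lies within the 0.4 kcal/mol that eight of ten keep; the order of the two is called in the gas phase and too close to call in the conductor-like model of toluene.

How often such an estimate holds was counted on some computed cases of the class; for further cases it may hold less often.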